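Notes on this step: `c1ccc[c:3]2c1C(=O)S[C@@H]([CH:7]2)CCCCCCC.N#C[CH:9]=[CH2:1]>>[c:3]12c(C(=O)S[C@@H]([C@@H:7]2[CH2:1][CH:9]C#N)CCCCCCC)cccc1`.

The forecaster thought of a carbon radical at C7 meeting an electron-poor alkene. The step is an attack of a carbon radical on an alkene bearing an acceptor group.

My own reading of the drawing comes next. The sulfur ring has six members and is fused to the benzene ring. C7 sits in that ring between C3 and the carbon bearing the heptyl chain, and it carries one hydrogen. C1 is the methylene end of the acrylonitrile, and C9 is the carbon bearing the cyano group. C7-C1 forms and C1-C9 turns into a single bond. In the product the radical carbon is C9.

The forecaster reasoned that the cyano group would stabilise the new radical at C9. The radical at C7 was thought to be delocalized into the fused ring through C3. The forecaster judged that the ortho thioester carbonyl would add a little further stabilisation. That should make C7 a rather unreactive, fairly persistent radical. The barrier should then be noticeably higher than for an unstabilised secondary alkyl radical. A polar match should help somewhat. The forecaster reasoned that the radical has mild nucleophilic character and that the cyano group lowers the alkene acceptor orbital. The thioester on the arene and the sulfur-bearing neighbouring carbon should weaken this effect. The heptyl chain next to C7 should add a small penalty. The forecaster assumed that attraction within the bound pair would add to what separated partners would need. The forecaster guessed a single figure for the barrier from these points. A stabilised radical and a less exothermic addition should give a transition state slightly later than for reactive alkyl radicals. It should be early all the same, and the forecaster guessed a figure for the forming C7-C1 distance.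

On to the calculation. Note for later: the measure is gas-phase electronic energy, from the complex of the two partners. Behind both geometries and energies stands the neural network potential OrbMol v2.

The calculation gives the step an 11.8 kcal/mol barrier. The blind forecast of 13.0 kcal/mol for the barrier was 1.2 kcal/mol too high. The barrier is counted from one conformer and arrangement of the partners, and a lower one may exist.

For the overall energy change, the computed step has a reaction energy of -17.5 kcal/mol, from start to end of the path.

Now the bonds. Computed lengths open with a C1-C9 distance of 1.33 Å at the reactant end and C3-C7 at 1.39 Å at the reactant end. Then come C7-C1 at 1.54 Å in the path's last minimum, C1-C9 at 1.49 Å at the path's product end and C3-C7 at 1.51 Å at the product end of the path. The optimised geometry between these two pictures has C1-C9 measuring 1.37 Å in the transition state, C3-C7 at 1.44 Å in the transition state and C7-C1 at 2.20 Å at the saddle point. The guess of 2.27 Å for C7-C1 came out 0.07 Å too long. The potential mimics ωB97M-V in def2-TZVPD.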